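Start with what is drawn. The reactant `C1CC1[C@@H]1[O:8][CH2:3][CH2:7]1` is a four-membered ring holding one oxygen, O8. The ring carbon on one side of O8 carries a cyclopropyl group; the carbon on the other side is C3, which carries H3. C7 is the methylene carbon of the ring, joined to C3 and to the carbon that bears the cyclopropyl group. The product `C1CC1[C@H]([O+:8]=[CH-:3])[CH3:7]` is an open chain. C7 has become a methyl group. C3 is left with only O8 and one hydrogen as neighbours, and it is drawn with a negative charge next to a positive O8.

Three bonds must change to get there. C7-C3 breaks, which opens the ring. C3-H3 breaks. C7-H3 forms. The three atoms C3, H3 and C7 make up a three-membered ring at the transition state. The cyclopropyl group sits away from all of these bonds.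

What would one expect from the structures alone? The forecaster reasoned that the product is a costly species with a carbon short of bonds, so the transition state should look like the product and come late. It pictured H3 leaving C3 as a hydride-like group. It argued that the bond to the donor carbon would have to loosen before C7 could accept the hydrogen, so C3-H3 should change before C7-H3. The forecaster expected ring opening to come first and hydrogen transfer second, over one saddle point, so that the path would run in two stages. The forecaster judged that the cost of breaking a carbon-carbon bond and leaving such a carbon would outweigh any relief from opening the ring, and it expected the climb to be priced accordingly.

Now follow the path itself. Two conventions are needed for that: the level is B3LYP-D3(BJ)/def2-SVP in the gas phase and the energies are given in electronic energy, unless something else is named; a barrier is counted from the minimum at the reactant end of the path. Also, by bond order is meant the Wiberg bond order in the IAO basis.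

The place to look is the top of the climb, where H3 stands between its two carbons and the ring bond is stretched. The calculation finds that 36% into the stretch of the path in which the bonds change, the electronic energy at B3LYP-D3(BJ)/def2-SVP in the gas phase stands at 86.2 kcal/mol above the minimum at the reactant end of the path; C7-H3 is 1.31 Å long (bond order 0.44), C3-H3 is 1.29 Å long (0.49), C7-C3 is 2.09 Å long (0.56). This is the saddle point itself: the transition state comes at 36% of the stretch of the path in which the bonds change. On its position, the blind forecast that the transition state would be late does not hold: judged by how far the bond changes have come, the transition state is central.

How high is that top? The calculation gives a barrier of 86.2 kcal/mol in electronic energy above the minimum at the reactant end of the path at B3LYP-D3(BJ)/def2-SVP in the gas phase. Single-point energies on the same geometries give a barrier of 86.4 kcal/mol in electronic energy above the minimum at the reactant end of the path at ωB97M-V/def2-TZVP//B3LYP-D3(BJ)/def2-SVP in the gas phase. On the height, the blind forecast of 62.0 kcal/mol for the barrier in electronic energy above the minimum at the reactant end of the path at B3LYP-D3(BJ)/def2-SVP in the gas phase came out 24.2 kcal/mol too low.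

Next, the sequence of the bond changes. For the hydrogen's old bond the calculation finds that C3-H3 is half changed at 38% of the stretch of the path in which the bonds change. For its new bond and for the ring bond, C7-H3 is half changed at 39% of that stretch, and C7-C3 is half changed at 39% of that stretch. On the sequence, the blind forecast that C3-H3 would change before C7-H3 along the path stays open: the calculation does not settle it. On the shape of the path, the forecast that the path would run in two stages does not hold: the path runs in one stage.

What remains is the product end, where H3 should be looked for on the new methyl group and C3 across the opened ring from C7. There the calculation finds that 96% into the stretch of the path in which the bonds change, the electronic energy at B3LYP-D3(BJ)/def2-SVP in the gas phase stands at 69.9 kcal/mol above the minimum at the reactant end of the path; C7-H3 is 1.10 Å long (bond order 0.90), C3-H3 is 1.88 Å long (0.05), C7-C3 is 2.44 Å long (0.07).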